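The left side of `CS[CH:4]=[C:5]=O.CCO[CH:6]=[CH2:1]>>CCO[C@@H:6]1[C:5](=O)[C@@H:4](SC)[CH2:1]1` holds two molecules, and on each a group joined through a heteroatom sits directly on one of the reacting carbons.

The step drawn here, read from left to right, is a [2+2] cycloaddition of a ketene with an alkene to a cyclobutanone.

What does the ketene carry? In `CS[CH:4]=[C:5]=O` two cumulated double bonds run from C4 through C5 to the oxygen. C4 bears one hydrogen and a methylthio group, attached through its sulfur. C5 has two neighbours, C4 and the oxygen, and is joined to each by a double bond.

What does the alkene carry? In `CCO[CH:6]=[CH2:1]` the double bond joins C6 and C1. C6 bears one hydrogen and an ethoxy group, attached through its oxygen. C1 is a methylene end with two hydrogens and no other group.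

Which bonds change? Two new carbon-carbon bonds link the molecules. C4-C1 forms between the sulfur-bearing carbon of the ketene and the methylene end of the alkene. C5-C6 forms between the ketene carbon that holds the oxygen and the ethoxy-bearing carbon. C4-C5 drops to a single bond, and C6-C1 drops to a single bond. The double bond between C5 and its oxygen stays as drawn, and no bond breaks.

What is new in the product? `CCO[C@@H:6]1[C:5](=O)[C@@H:4](SC)[CH2:1]1` has a ring of four carbons, running C4, C5, C6, C1. C5 is now a ketone carbon. C4 and C6, the two ring neighbours of C5, are stereocentres as drawn, and C1 is a ring methylene.

B3LYP-D3(BJ)/def2-SVP, gas phase, for energies, geometries and harmonic frequencies alike; in this class two molecules meet at the saddle point, and both barriers count from the separated molecules. Vibrations keep half a quantum each even at absolute zero: the zero-point energy; its change on the way to the saddle point goes into the barrier. A correction of +1.4 kcal/mol leads from 17.6 kcal/mol in electronic energy to 19.0 kcal/mol with zero-point energy. 86 reactions of the class are counted: their median correction is +1.4 kcal/mol, and four of five run from +0.9 kcal/mol to +1.9 kcal/mol. Among these reactions a correction of +1.4 kcal/mol brought the electronic barrier to the one with zero-point energy, within a margin of 0.5 kcal/mol, in at least four cases in five. Here: 19.0 kcal/mol by the sum, 19.0 kcal/mol by the calculation: 0.0 kcal/mol apart, inside the margin. On the same geometries the more reliable ωB97M-V/def2-TZVP gives this step an electronic barrier of 25.3 kcal/mol.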